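The forecaster could see the two drawn structures, the list of changing bonds and the setting of the calculation; it could see no energy, no length and no bond order. The reactant `C[C:1](=O)/[N+:9]([O-:6])=[N:7]/N` carries the acetyl carbon C1 on N9, the nitrogen that bears the formal positive charge and the oxide oxygen O6. N9 is drawn with a double bond to N7, and N7 carries the amino group. In the product `C[C:1](=O)[N:7](N)[N:9]=[O:6]` the acetyl group stands on N7, the bond between the two nitrogens is drawn single, and N9 and O6 make up a nitroso group. C1-N9 breaks and N7-C1 forms, and the reacting atoms C1, N7 and N9 make a ring of three atoms at the transition state.

From these structures the forecaster pictured C1 bridging the two nitrogens on its way across. It reasoned that the carbonyl group at C1 would take up electron density from the departing nitrogen while the new bond was being made, which should ease the migration of an acyl group. The forecaster argued that the positive charge on N9 would weaken C1-N9, and that the amino lone pair would make N7 readier to attack C1. Against this it thought that the small cyclic arrangement would be costly, and that the pi bond between the nitrogens would have to be largely given up at the saddle point. The barrier was therefore expected to be set by these costs and not by the helping effects. On geometry, the forecaster reasoned that the bridging arrangement would decide the look of the saddle point, whatever the energies of the two ends might be. Both partial bonds to C1 were expected to be stretched to like lengths, with the breaking bond expected to be the slightly shorter one. The transition state was expected to be central between reactant and product.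

Geometry comes before energy. In the optimised structures the bond to be broken starts as C1-N9 measuring 1.49 Å at the reactant end of the path, and the saddle point has C1-N9 measuring 1.85 Å at the transition state. For this breaking bond, the forecast of 1.88 Å for C1-N9 was 0.03 Å too long, which counts as a hit. The other partial bond appears as N7-C1 measuring 1.89 Å, on its way to N7-C1 measuring 1.41 Å at the product end of the path. The blind forecast of 1.95 Å for N7-C1 at the transition state was 0.06 Å too long, which counts as a hit. The stationary point is characterised by a single imaginary frequency of 317i cm-1.

How far each bond has come is a question of bond orders, and here the charges are IAO charges and the bond orders are of Wiberg's kind, in the IAO basis, at B3LYP-D3(BJ)/def2-SVP. The analysis assigns a bond order of 0.38 for C1-N9 at the transition state and a bond order of 0.36 for N7-C1. In terms of progress, C1-N9 stands at 57% of its change in bond order, while N7-C1 stands at 34% of its change in bond order. On average the two forming and breaking bonds stand at 45% of their change in bond order. As to where the saddle point lies along the path, the blind forecast that the transition state would be central holds: the saddle point is central.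

The energy remains, and its convention needs stating: barriers are counted from the minimum at the reactant end of the path; unless something else is named they are given in electronic energy, in the gas phase, at M06-2X/def2-TZVP//B3LYP-D3(BJ)/def2-SVP. The migration of the acetyl group has a reaction energy in electronic energy between the minima at the two ends of the path at M06-2X/def2-TZVP//B3LYP-D3(BJ)/def2-SVP in the gas phase that comes to -7.3 kcal/mol. Reaching the three-atom ring costs a barrier of 30.9 kcal/mol in electronic energy above the minimum at the reactant end of the path at M06-2X/def2-TZVP//B3LYP-D3(BJ)/def2-SVP in the gas phase. On that height, the blind forecast of 40.0 kcal/mol for the barrier in electronic energy above the minimum at the reactant end of the path at M06-2X/def2-TZVP//B3LYP-D3(BJ)/def2-SVP in the gas phase was 9.1 kcal/mol too high.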